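Bonds to sort out in `C[C:4]#[C:3]C.FC(F)[S:9][OH:6]>>C/[CH:4]=[C:3](\C)[S@:9](C(F)F)=[O:6]`: C4-H6 and C3-S9 form, O6-H6 breaks. As drawn, from left to right, this step is a syn addition of a sulfenic acid to an alkyne over five centres, giving the vinyl sulfoxide. The alkyne `C[C:4]#[C:3]C` is a four-carbon chain with its triple bond between C3 and C4, and one methyl group on each of these two carbons. The sulfenic acid `[OH:6][S:9]C(F)F` has S9 carrying a difluoromethyl group and O6, and O6 carrying H6. C4-C3 drops to a double bond, drawn with H6 and S9 cis across it. C4 now bears the former H6 beside its methyl group, and C3 bears S9 beside its own. O6, stripped of H6, is drawn with a double bond to S9, and S9, still carrying the difluoromethyl group, is drawn as a stereocentre. On geometries from B3LYP-D3(BJ)/def2-SVP throughout: electronic energies in the gas phase, with barriers from the separated molecules. 11.9 kcal/mol at B3LYP-D3(BJ)/def2-SVP, 19.0 kcal/mol at ωB97M-V/def2-TZVP: this step's barrier moves by +7.1 kcal/mol between the two. The median move among 338 steps of its class computed alike is +6.1 kcal/mol; eight of ten moves range from +5.4 kcal/mol to +6.8 kcal/mol: this step lies over the upper end of that span. On a next step computed alike the B3LYP-D3(BJ)/def2-SVP barrier and the class's median together estimate the barrier that ωB97M-V/def2-TZVP would give, allowance 0.7 kcal/mol: eight of ten or more of the steps counted came within the allowance. Before anything is added, this step's two barriers stand 7.1 kcal/mol apart; adding the median gives 18.0 kcal/mol and leaves 1.0 kcal/mol: outside the allowance. This step belongs to the 338 steps counted.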